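The ring of atoms in which the bonds change has six members at the saddle point of this step: `Cl[C:3]1=[CH:9]C[CH:4]=[CH:7]1.CC[C:8](C)=[S:6]>>CC[C@@:8]1(C)[C@H:4]2C[C@H:9]([C:3](Cl)=[CH:7]2)[S:6]1`. The step drawn here, read from left to right, is a hetero-Diels-Alder reaction of a diene with a thiocarbonyl compound. In the diene `Cl[C:3]1=[CH:9]C[CH:4]=[CH:7]1`, C3 carries the chlorine, and C3, C7, C4 and C9 form the diene unit of a five-membered ring. In `CC[C:8](C)=[S:6]`, C8 carries a methyl and an ethyl group and is double-bonded to S6.

Reading the two sides of the drawing, two bonds form: C4-C8 and C9-S6. C8-S6 drops to a single bond, C4-C7 and C3-C9 drop to single bonds, and C7-C3 rises to a double bond. The transition state is exo, with ethyl as the reference group.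

The saddle point and the minima on both sides were optimised at B3LYP-D3(BJ)/def2-SVP, and every other level named below is a single point on those geometries. What does each of those levels do to the barrier of this one step, and how high is the barrier at each? Here the level is B3LYP-D3(BJ)/def2-SVP in the gas phase, energies are told in electronic energy and a barrier is measured from the separated molecules, save where something else is named.

A change of basis set comes up for inspection: going from B3LYP-D3(BJ)/def2-SVP to B3LYP-D3(BJ)/6-31G(d)//B3LYP-D3(BJ)/def2-SVP, in electronic energy in the gas phase, moves the barrier, counted from the separated molecules, by 0.5 kcal/mol: the two values count as about the same. The dispersion term is the next item: at B3LYP-D3(BJ)/def2-SVP, in electronic energy, the D3(BJ) dispersion term lowers the barrier, counted from the separated molecules, by 11.4 kcal/mol. With that term removed and the basis set changed at once, the picture is this one: going from B3LYP-D3(BJ)/def2-SVP to B3LYP/6-31G(d)//B3LYP-D3(BJ)/def2-SVP, in electronic energy in the gas phase, raises the barrier, counted from the separated molecules, by 11.9 kcal/mol. Then comes a change of both functional and basis set: going from B3LYP-D3(BJ)/def2-SVP to M06-2X/6-311+G(d,p)//B3LYP-D3(BJ)/def2-SVP, in electronic energy in the gas phase, raises the barrier, counted from the separated molecules, by 3.5 kcal/mol. The final level in the series changes both again: going from B3LYP-D3(BJ)/def2-SVP to ωB97M-V/def2-TZVP//B3LYP-D3(BJ)/def2-SVP, in electronic energy in the gas phase, raises the barrier, counted from the separated molecules, by 5.8 kcal/mol.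

And the barriers themselves? The starting value for this saddle point is a barrier that comes to 4.3 kcal/mol above the separated molecules, in electronic energy at B3LYP-D3(BJ)/def2-SVP in the gas phase. Taking the levels in the same order, the calculation next arrives at a barrier that comes to 4.8 kcal/mol above the separated molecules, in electronic energy at B3LYP-D3(BJ)/6-31G(d)//B3LYP-D3(BJ)/def2-SVP in the gas phase. Then stands a barrier that comes to 15.7 kcal/mol above the separated molecules, in electronic energy at B3LYP/def2-SVP//B3LYP-D3(BJ)/def2-SVP in the gas phase. After it comes a barrier that comes to 16.2 kcal/mol above the separated molecules, in electronic energy at B3LYP/6-31G(d)//B3LYP-D3(BJ)/def2-SVP in the gas phase. The series continues with a barrier that comes to 7.8 kcal/mol above the separated molecules, in electronic energy at M06-2X/6-311+G(d,p)//B3LYP-D3(BJ)/def2-SVP in the gas phase. It closes with a barrier that comes to 10.1 kcal/mol above the separated molecules, in electronic energy at ωB97M-V/def2-TZVP//B3LYP-D3(BJ)/def2-SVP in the gas phase.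

What of the step as a whole, from the two reactants to the product `CC[C@]1(C)S[C@@H]2C[C@H]1C=C2Cl`? The same geometries carry a reaction energy of -26.7 kcal/mol between the separate, relaxed molecules of the two sides, in electronic energy at B3LYP-D3(BJ)/def2-SVP in the gas phase, and a reaction energy of -26.0 kcal/mol between the separate, relaxed molecules of the two sides, in electronic energy at B3LYP-D3(BJ)/6-31G(d)//B3LYP-D3(BJ)/def2-SVP in the gas phase. Two further levels come with a reaction energy of -15.3 kcal/mol between the separate, relaxed molecules of the two sides, in electronic energy at B3LYP/def2-SVP//B3LYP-D3(BJ)/def2-SVP in the gas phase, and a reaction energy of -14.7 kcal/mol between the separate, relaxed molecules of the two sides, in electronic energy at B3LYP/6-31G(d)//B3LYP-D3(BJ)/def2-SVP in the gas phase. The remaining two levels give a reaction energy of -28.1 kcal/mol between the separate, relaxed molecules of the two sides, in electronic energy at M06-2X/6-311+G(d,p)//B3LYP-D3(BJ)/def2-SVP in the gas phase, and a reaction energy of -28.8 kcal/mol between the separate, relaxed molecules of the two sides, in electronic energy at ωB97M-V/def2-TZVP//B3LYP-D3(BJ)/def2-SVP in the gas phase.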